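In `O=C1CC[N+:8](=[CH2:4])[N-:5]1.COC(=O)CC[C:2]#[CH:6]>>COC(=O)CC[C:2]1=[CH:6][CH2:4][N:8]2CCC(=O)[N:5]21`, C4-C6 and N5-C2 are the two bonds that form. As drawn, from left to right, this step is a 1,3-dipolar cycloaddition of an azomethine imine to an alkyne. C4-N8 drops to a single bond, and C6-C2, a triple bond in the alkyne, becomes a double bond; each of these two atom pairs stays joined, and none of the bonds drawn on the left is lost outright. The azomethine imine is built on a five-membered ring of two adjacent nitrogens, two methylene groups and a carbonyl carbon. Outside that ring lies C4, a methylene end double-bonded to N8, which bears the formal positive charge. N5 bears the formal negative charge and is bonded to N8 and to the carbonyl carbon. The alkyne has a terminal triple bond: C6 carries one hydrogen, and C2 carries a two-carbon chain that ends in the methyl ester group. The product is a neutral bicycle of two five-membered rings that share the nitrogen-nitrogen bond. In it, C4 is a methylene group between C6 and N8. C6 bears one hydrogen, and C2, the other end of the double bond, bears the ester chain and N5. N8 has three single bonds, to C4, to a ring methylene group and to N5, and both nitrogens are free of formal charge. Reaction energies are differences between the separate, relaxed molecules of the two sides; the energies are electronic, in the gas phase; both levels are run on one set of geometries, from B3LYP-D3(BJ)/def2-SVP. For this step the calculation gives a reaction energy of -64.5 kcal/mol at B3LYP-D3(BJ)/def2-SVP and of -53.1 kcal/mol at B3LYP-D3(BJ)/def2-TZVP; the shift is +11.4 kcal/mol. Over 448 counted steps of this class, the shift has its median at +9.2 kcal/mol; +8.2 kcal/mol to +10.2 kcal/mol holds eight of ten; this step, one of those counted, lies over that span. For a further step of this class, its reaction energy at B3LYP-D3(BJ)/def2-SVP plus 9.2 kcal/mol stands for the one at B3LYP-D3(BJ)/def2-TZVP, usually to within 1.0 kcal/mol, as far as that span reaches from the median; the margin is on the shift between the two levels alone, not on how accurate either level is. Applied to this step, the rule turns -64.5 kcal/mol into -55.3 kcal/mol (plus 9.2 kcal/mol); the value computed at B3LYP-D3(BJ)/def2-TZVP is -53.1 kcal/mol, 2.2 kcal/mol away, outside the margin; the rule aside, 11.4 kcal/mol separates the value at B3LYP-D3(BJ)/def2-SVP from the value at B3LYP-D3(BJ)/def2-TZVP.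

How often such an estimate holds was counted on some computed cases of the class; for further cases it may hold less often.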